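`CC[C:9](=[CH2:2])[C:1](=[OH+])[C:7](C(F)(F)F)=[CH2:3]`

I start at the central carbon. C1 carries an oxygen with a proton on it, and that oxygen holds the positive charge as drawn. On one side of C1 sits C9, which bears an ethyl group and a double bond out to the methylene end C2. On the other side sits C7, which bears a trifluoromethyl group and a double bond out to the methylene end C3. So the cation has two arms that differ only in these groups, ethyl on one and trifluoromethyl on the other. The two methylene ends, C2 and C3, carry nothing but hydrogen. They are the two ends of a chain of five carbons that runs C2, C9, C1, C7, C3.

The step as drawn is `CC[C:9](=[CH2:2])[C:1](=[OH+])[C:7](C(F)(F)F)=[CH2:3]>>CC[C+:9]1[CH2:2][CH2:3][C:7](C(F)(F)F)=[C:1]1O`.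

The step drawn here, read from left to right, is a Nazarov cyclisation.

Reading across the arrow, C2-C3 forms. The drawn product holds a five-membered carbon ring. Its ring atoms are C1, C7, C3, C2 and C9. No bond breaks in the drawing. C1-C7 rises to a double bond. C2-C9 drops to a single bond, and C7-C3 drops to a single bond. The oxygen stays on C1, now as a hydroxy group, and the trifluoromethyl group stays on C7. The ethyl group stays on C9, and the positive charge is drawn on that carbon in the product.

For the numbers that come next, energies are given in electronic energy at B3LYP-D3(BJ)/def2-SVP in the gas phase, unless something else is named, and a barrier is counted from the minimum at the reactant end of the path. Alongside that, the bond orders are of Wiberg's kind, in the IAO basis.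

C2-C3 is the bond to watch on the path. At 24% of the stretch of the path in which the bonds change the electronic energy at B3LYP-D3(BJ)/def2-SVP in the gas phase is 11.4 kcal/mol above the minimum at the reactant end of the path, with C2-C3 at 2.43 Å (bond order 0.18).

Where does the transition state lie? The transition state comes at 46% of the stretch of the path in which the bonds change.

How far has the bond change come there? Judged by how far the bond change has come at the transition state, 38% (under 40% early, over 60% late), the transition state is early; the per cent of the stretch says where it lies on the way, which is another measure.

How high is the climb to it? In the calculation the step has a barrier in electronic energy above the minimum at the reactant end of the path at B3LYP-D3(BJ)/def2-SVP in the gas phase that comes to 14.8 kcal/mol. Beside it stands a barrier in electronic energy above the minimum at the reactant end of the path at ωB97M-V/def2-TZVP//B3LYP-D3(BJ)/def2-SVP in the gas phase that comes to 15.5 kcal/mol.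

Along the path the bonds change in one stage.

At what point of the path is C2-C3 half changed? C2-C3 is half changed at 54% of the stretch of the path in which the bonds change.

Past the transition state, C2-C3 is again the bond to look at. At 73% of the stretch of the path in which the bonds change the electronic energy at B3LYP-D3(BJ)/def2-SVP in the gas phase is 5.9 kcal/mol above the minimum at the reactant end of the path, with C2-C3 at 1.83 Å (bond order 0.77). The point at 73% of that stretch is not the path's end: its energy stands 20.7 kcal/mol above the minimum at the product end of the path. For the whole step the calculation gives a -14.8 kcal/mol reaction energy in electronic energy between the minima at the two ends of the path at B3LYP-D3(BJ)/def2-SVP in the gas phase.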